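Student: How high is the barrier of this step, and what does each level of theory give for it?

Tutor: Let us begin with the structures. The reactant is `CC([C:7](N)=[O:6])[C:1](O)([OH:5])[CH2:4]C`. C1 carries two hydroxyl groups, one of them O5 with H5 on it, and the ethyl group that begins at the methylene carbon C4. The next carbon along bears a methyl group and joins C1 to C7. C7 is the carbon of the primary amide: it holds the amino group and is double-bonded to O6.

The product is `CC([C:7](N)([OH:6])[CH2:4]C)[C:1](O)=[O:5]`. Here the ethyl group stands on C7, O6 is a hydroxyl oxygen carrying the former H5, and C1 belongs to a carboxylic acid group. Reading one drawing against the other gives the changes. C1-C4 breaks and C4-C7 forms, so the ethyl group passes from one carbon to the other. O5-H5 breaks and O6-H5 forms, so the hydrogen passes from one oxygen to the other. C1-O5 rises to a double bond. C7-O6 drops to a single bond. At the saddle point the reacting atoms form a ring of six atoms.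

The saddle point and the minima on both sides of it were optimised at B3LYP-D3(BJ)/def2-SVP in the gas phase; each of the other levels is a single point on those structures. What does it cost to move a carbon group and a hydrogen in the same step? How large is the number at each level? And is the product minimum above or below the reactant minimum?

A word on convention comes before any energy: what follows is electronic energy at B3LYP-D3(BJ)/def2-SVP in the gas phase wherever nothing else is named, with each barrier counted from the minimum at the reactant end of the path.

For the barriers, keeping the structures of the saddle point and of the minima on both sides as B3LYP-D3(BJ)/def2-SVP gave them, the barrier in electronic energy above the minimum at the reactant end of the path in the gas phase is 61.9 kcal/mol at B3LYP-D3(BJ)/def2-SVP, 68.5 kcal/mol at M06-2X/def2-TZVP and 68.2 kcal/mol at ωB97M-V/def2-TZVP.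

The reaction energies come next, in the same order of levels. At the geometry's own level the calculation finds a reaction energy in electronic energy between the minima at the two ends of the path at B3LYP-D3(BJ)/def2-SVP in the gas phase that comes to 5.7 kcal/mol. The second level has a reaction energy in electronic energy between the minima at the two ends of the path at M06-2X/def2-TZVP//B3LYP-D3(BJ)/def2-SVP in the gas phase that comes to 5.2 kcal/mol. The third yields a reaction energy in electronic energy between the minima at the two ends of the path at ωB97M-V/def2-TZVP//B3LYP-D3(BJ)/def2-SVP in the gas phase that comes to 4.6 kcal/mol.

Now the shifts of the barrier against the geometry's own level. Going from B3LYP-D3(BJ)/def2-SVP to M06-2X/def2-TZVP//B3LYP-D3(BJ)/def2-SVP, in electronic energy in the gas phase, raises the barrier, counted from the minimum at the reactant end of the path, by 6.6 kcal/mol. Going from B3LYP-D3(BJ)/def2-SVP to ωB97M-V/def2-TZVP//B3LYP-D3(BJ)/def2-SVP, in electronic energy in the gas phase, raises the barrier, counted from the minimum at the reactant end of the path, by 6.3 kcal/mol.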